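Start with what the drawing puts on the reacting atoms: `Brc1ccc([CH2:1][OH:6])cc1.C1C[C:8](=[O:3])C1>>Brc1ccc([CH:1]=[O:6])cc1.C1C[CH:8]([OH:3])C1`. The carbon C1 carries the bromine-substituted benzene ring, the hydroxyl oxygen O6 with its H6, and H1. The bromine stands para to C1 on that ring. C8 is the carbonyl carbon of the ketone and carries O3. The ketone `[O:3]=[C:8]1CCC1` is a four-membered ring of carbons. H1-C1 and O6-H6 break, while H1-C8 and H6-O3 form. C1-O6 rises to a double bond, and C8-O3 drops to a single bond. The step drawn here, read from left to right, is an uncatalysed transfer of two hydrogens from an alcohol to a carbonyl group.

From these structures the forecaster reasoned that nothing would lower the barrier much. It reasoned that without a metal or acid the carbonyl carbon would have to take a hydride from a poor donor. The forecaster thought the aryl ring on C1 would help a little, and it thought the para bromine would cancel part of that help. It expected the four-membered ring to make C8 a somewhat better hydride acceptor. On timing, the forecaster reasoned that the proton between the two oxygens would need little nuclear motion, while the hydride would have to travel farther between two carbons. It expected H1-C1 to change before O6-H6. The forecaster pictured both transfers completing in a single passage. It expected the transition state to lie roughly midway.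

The level is B3LYP-D3(BJ)/def2-SVP in the gas phase, the energies are given in electronic energy and a barrier is counted from the complex of the two partners, unless something else is named. By bond order is meant the Wiberg bond order in the IAO basis. Take H1 and H6 on the path: the point at 25% of the stretch of the path in which the bonds change has an electronic energy at B3LYP-D3(BJ)/def2-SVP in the gas phase of 19.7 kcal/mol above the complex of the two partners, with 1.71 Å for H1-C8 (bond order 0.10), 1.50 Å for H6-O3 (0.15), 1.12 Å for H1-C1 (0.82), 0.99 Å for O6-H6 (0.72).

Where does the transition state lie? The transition state lies at 50% of the stretch of the path in which the bonds change. The blind forecast that the transition state would be central holds: judged by how far the bond changes have come at the transition state, 50% on average (under 40% early, over 60% late), the transition state is central; the per cent of the stretch says where it lies on the way, which is another measure.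

How high is that pass? The calculation gives a 38.5 kcal/mol barrier at ωB97M-V/def2-TZVP//B3LYP-D3(BJ)/def2-SVP in the gas phase, in electronic energy, above the complex of the two partners. Beside it stands a 32.5 kcal/mol barrier at B3LYP-D3(BJ)/def2-SVP in the gas phase, in electronic energy, above the complex of the two partners. The blind forecast of 40.0 kcal/mol for the barrier in electronic energy above the complex of the two partners at B3LYP-D3(BJ)/def2-SVP in the gas phase lies 7.5 kcal/mol over the calculated value.

What of the timing of H1-C1 and O6-H6? The blind forecast that H1-C1 would change before O6-H6 along the path stays open: the calculation does not settle it. For those two bonds, H1-C1 is half changed at 49% of the stretch of the path in which the bonds change, and O6-H6 is half changed at 50% of that stretch. The blind forecast that the path would run in one stage holds: along the path the bonds change in one stage.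

Then read H1-C1 and O6-H6 once more: the point at 94% of the stretch of the path in which the bonds change has an electronic energy at B3LYP-D3(BJ)/def2-SVP in the gas phase of 15.8 kcal/mol above the complex of the two partners, with 1.10 Å for H1-C8 (bond order 0.85), 0.98 Å for H6-O3 (0.77), 1.77 Å for H1-C1 (0.08), 1.67 Å for O6-H6 (0.10). The path goes on beyond the point at 94% of that stretch: the energy there is still 13.2 kcal/mol above the minimum at the product end of the path. For the whole step the calculation finds a 2.6 kcal/mol reaction energy at B3LYP-D3(BJ)/def2-SVP in the gas phase, in electronic energy, between the minima at the two ends of the path.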